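On seeing `CC(=O)[C:9](C)=[N+:7]=[N-:3].COC(=O)C[C:5]#[CH:1]>>COC(=O)C[C:5]1=[CH:1][N:3]=[N:7][C@:9]1(C)C(C)=O` the forecaster thought of the diazo group as the part that would add across the triple bond. As drawn, from left to right, this step is a 1,3-dipolar cycloaddition of a diazo compound to an alkyne. Partner A is `CC(=O)[C:9](C)=[N+:7]=[N-:3]`, which bears N3, N7 and C9, and partner B is `[CH:1]#[C:5]CC(=O)OC`, which bears C1 and C5. In partner A, C9 carries a methyl group and an acetyl group and is bonded to N7, which in turn is bonded to the terminal nitrogen N3. In partner B, the triple bond joins C1, the terminal carbon with its hydrogen, to C5, and C5 carries a methylene group that leads on to the methyl ester. The drawn product is a five-membered ring of C9, N7, N3, C1 and C5. Two bonds form, C9-C5 and N3-C1. In the product, C5-C1 and N7-N3 are drawn double and C9-N7 is drawn single, and C9 carries the methyl and acetyl groups as a ring carbon.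

The forecaster reasoned that the acetyl carbonyl would conjugate with the diazo group and withdraw electron density from C9. That should make C9 a poorer nucleophile and raise the barrier. The forecaster judged partner B to be an essentially unactivated terminal alkyne because its ester group was not conjugated with the triple bond. The forecaster concluded that neither partner would ease the climb. For the two forming bonds, it expected an uneven transition state. The forecaster reasoned that C9 would be the better donor, and that C9-C5 would therefore be the more developed bond. N3-C1 should remain the longer of the two. The forecaster argued that forming two sigma bonds would make the step strongly exothermic; that should place the transition state early, with both forming bonds still long.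

Now the transition state itself. The path runs in one stage. At its saddle point the five reacting atoms form a ring, and the carbonyl group on C9 is s-trans. The optimised structure has C9-C5 at 2.30 Å at the transition state, and the forecast of 2.25 Å for C9-C5 was 0.05 Å too short, which counts as a hit. Across the other new bond the structure has N3-C1 at 2.16 Å. The forecast of 2.45 Å for N3-C1 was 0.29 Å too long. In the finished ring the calculation has C9-C5 at 1.51 Å at the product end of the path and N3-C1 at 1.42 Å.

Distances alone leave open how much bonding has developed between the atoms. For that question, the bond orders are of Wiberg's kind, in the IAO basis and the charges are IAO charges, at B3LYP-D3(BJ)/def2-SVP. The bond order of C9-C5 at the transition state, 0.28, and that of N3-C1, 0.33, are about the same. C9-C5 stands at 29% of its change in bond order at the transition state, and N3-C1 stands at 29% of its change in bond order. N3-C1 and C9-C5 are about equally far along at the transition state. Among the bonds of the starting molecules, the same structure has a C9-N7 bond order of 1.23 at the transition state, a C5-C1 bond order of 2.52 and an N7-N3 bond order of 2.27. The two forming bonds have made 29% of their change in bond order on average. On where the saddle point lies along the path, the blind forecast that the transition state would be early holds: this is an early transition state.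

Between the partners, partner A has given up 0.06 e of charge at the transition state, and partner B has taken up 0.06 e of charge at the transition state. The frontier orbitals of the separated molecules come next: the gap from the HOMO of partner A to the LUMO of partner B at B3LYP-D3(BJ)/def2-SVP, 6.5 eV, is larger than the gap from the HOMO of partner B to the LUMO of partner A at B3LYP-D3(BJ)/def2-SVP, 5.5 eV.

What remains is the energy of the step. Throughout this discussion, unless the sentence names something else, read every energy as electronic energy with zero-point energy at PBE0-D3(BJ)/def2-TZVP on geometries from B3LYP-D3(BJ)/def2-SVP in the gas phase and every barrier as measured from the separated molecules. Bringing the partners into their transition-state shapes has a price, and the electronic distortion energy of partner B at B3LYP-D3(BJ)/def2-SVP in the gas phase, 12.4 kcal/mol, is smaller than that of partner A, 21.0 kcal/mol. The saddle point also carries an electronic interaction energy of -23.6 kcal/mol between the two distorted partners at the transition state at B3LYP-D3(BJ)/def2-SVP in the gas phase. Over the whole step the calculation arrives at a reaction energy of -47.9 kcal/mol in electronic energy with zero-point energy between the separate, relaxed molecules of the two sides at PBE0-D3(BJ)/def2-TZVP//B3LYP-D3(BJ)/def2-SVP in the gas phase. The geometry level on its own returns a barrier of 9.9 kcal/mol in electronic energy above the separated molecules at B3LYP-D3(BJ)/def2-SVP in the gas phase. The climb on which this case rests is a barrier of 15.0 kcal/mol in electronic energy with zero-point energy above the separated molecules at PBE0-D3(BJ)/def2-TZVP//B3LYP-D3(BJ)/def2-SVP in the gas phase, and the blind forecast of 21.0 kcal/mol for the barrier in electronic energy with zero-point energy above the separated molecules at PBE0-D3(BJ)/def2-TZVP//B3LYP-D3(BJ)/def2-SVP in the gas phase was 6.0 kcal/mol too high.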